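`CCC[C:8]#[N+:5][S-:6].c1cc([C:9]#[CH:2])co1>>CCC[c:8]1[n:5][s:6][cH:2][c:9]1-c1ccoc1`

`Fc1ccccc1[C:8]#[N+:5][S-:6].c1cc([C:9]#[CH:2])co1>>Fc1ccccc1-[c:8]1[n:5][s:6][cH:2][c:9]1-c1ccoc1`

Each of the two reactions drawn here, read from left to right, is a 1,3-dipolar cycloaddition of a nitrile sulfide to an alkyne.

The single change between the propyl member and the 2-fluorophenyl member is the group on C8: a straight propyl chain in the one, a benzene ring in the other, joined to C8 through a ring carbon and carrying fluorine on the ring carbon adjacent to that junction. C8 is a reacting atom, so the changed group sits directly on an atom that gains a bond. In each member, one molecule is a nitrile sulfide, a linear-drawn chain in which C8 is triple-bonded to N5 and N5 is bonded to S6, with a formal positive charge on N5 and a formal negative charge on S6. The other molecule is the same in both members: a furan ring bearing an ethynyl group on a ring carbon that is not adjacent to the ring oxygen. Its C9 is attached to the furan ring, and its C2 is the terminal carbon, which carries hydrogen. Two bonds form, C8-C9 and S6-C2, and none breaks as drawn. Each product contains a five-membered isothiazole ring. The atoms C8, N5, S6, C2 and C9 make up that ring, which is closed by the new bonds. In the products, C2 keeps its hydrogen, C9 bears the intact furan ring, and C8 bears the propyl chain or the 2-fluorophenyl group.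

Every barrier below is an electronic energy in the gas phase; a barrier means, for both members, the height above the separated molecules; a gap is called only where it is larger than 1.0 kcal/mol; the geometries come from B3LYP-D3(BJ)/def2-SVP for both levels.

At B3LYP/def2-SVP the barrier is 16.0 kcal/mol for the propyl member and 19.1 kcal/mol for the 2-fluorophenyl member: the two lie 3.1 kcal/mol apart, and the propyl member has the lower barrier.

At B3LYP-D3(BJ)/def2-SVP one finds a barrier of 7.0 kcal/mol for the propyl member and of 6.7 kcal/mol for the 2-fluorophenyl member, a gap of 0.3 kcal/mol: too close to call.

The propyl member's barrier moves by -9.0 kcal/mol from B3LYP/def2-SVP to B3LYP-D3(BJ)/def2-SVP, the 2-fluorophenyl member's by -12.4 kcal/mol; the gap, the 2-fluorophenyl member's barrier less the propyl member's, goes from +3.1 kcal/mol to -0.3 kcal/mol: a move of 3.4 kcal/mol.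

Taking the counted pairs of the class together, 312 pairs of 247 reactions, the sizes of the moves have these medians: 7.7 kcal/mol for a barrier, 0.3 kcal/mol for a gap; for eight of ten gaps the move is 0.8 kcal/mol or less; of the 111 pairs whose gap is called at B3LYP/def2-SVP, the order is kept at B3LYP-D3(BJ)/def2-SVP by 79, turned round by 5 and too close to call for 27; this pair is one of those counted.

Where a further pair of the class comes in, what the gap is at B3LYP/def2-SVP serves as the estimate at B3LYP-D3(BJ)/def2-SVP, and 0.8 kcal/mol is what eight of ten keep within; against a gap's 0.3 kcal/mol, a barrier's own median move is 7.7 kcal/mol: twice as much or more; these numbers leave aside how near either level comes to the truth.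

This pair's own move of the gap, 3.4 kcal/mol, lies beyond the 0.8 kcal/mol of eight in ten; the propyl member has the lower barrier at B3LYP/def2-SVP; at B3LYP-D3(BJ)/def2-SVP the two are too close to call.

How often such an estimate holds was counted on some computed cases of the class; for further cases it may hold less often.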